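A forecaster looking at this step sees only the structures and the bonds that change: `c1c(N/C(NCC2CCCCC2)=N\CC([O-:3])=O)ccc(C#N)c1.[CH2:1](C=C)[Br:7]>>c1(ccc(cc1)C#N)N/C(NCC1CCCCC1)=N\CC(=O)[O:3][CH2:1]C=C.[Br-:7]`. No energy and no distance from the calculation is in its view. O3 belongs to the carboxylate group of the substrate, and C1 is the methylene carbon of the allyl bromide that carries Br7. The bond O3-C1 forms and the bond C1-Br7 breaks. The drawing shows a displacement of halide from an alkyl halide by a carboxylate.

The forecaster pictured O3 attacking C1 and expelling bromide in one concerted act. The carboxylate was thought to be a weak, delocalised nucleophile. The forecaster also expected contacts from the guanidine nitrogen-hydrogen groups to steady that oxygen, above all from the acidic group on the cyanophenyl side. Loosening those contacts as charge moved toward bromine should raise the barrier. Two effects should lower it: overlap of the neighbouring vinyl group with the reacting carbon, and new contacts from the same nitrogen-hydrogen groups to the departing bromide. The forecaster judged the step clearly exothermic because bromide is the better-stabilised anion and an ester forms. It reasoned that the transition state should be somewhat early, and that the stabilised carboxylate should push the geometry toward a moderately advanced one. O3-C1 should stand clearly above its final length, and C1-Br7 should be stretched.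

The origin of both geometries and energies is OrbMol v2, a neural network potential. The zero is the complex of the two partners, with gas-phase electronic energy, unless said otherwise. This step has a barrier that comes to 16.5 kcal/mol. The blind guess of 14.0 kcal/mol for the barrier ended up 2.5 kcal/mol too low. The barrier is that of one starting conformer.

Next come the two changing bonds. The charges and the Wiberg bond orders were computed with GFN2-xTB. The ester group of the product has O3-C1 measuring 1.44 Å at the product end. The saddle point shows O3-C1 measuring 2.03 Å in the transition structure and a bond order of 0.30 for O3-C1. The guess of 2.03 Å for O3-C1 came out right to the printed digit.

On the bromine side, the allyl bromide has C1-Br7 of length 1.97 Å at the path's start. The saddle point shows a bond order of 0.47 for C1-Br7 at the saddle and a C1-Br7 distance of 2.49 Å in the transition state. The guess of 2.38 Å for C1-Br7 was 0.11 Å too short. The potential was built to copy ωB97M-V/def2-TZVPD.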